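In `CC(=O)[CH:3]=[N+:8]=[N-:6]` the carbon C3 bears an acetyl group and one hydrogen, and it is joined to N8, which carries the formal positive charge; N6, at the end of the chain, carries the negative one. In `[CH2:5]=[CH:2]COC` the alkene carbon C2 bears a methoxymethyl group, while C5 is an unsubstituted methylene end.

Which bonds must change to reach `COC[C@@H:2]1[CH2:5][N:6]=[N:8][C@H:3]1C(C)=O`? C3-C2 forms and N6-C5 forms, and C2-C5 and C3-N8 each drop to a single bond. The ring of the product is five-membered, with the acetyl and the methoxymethyl group on neighbouring carbons.

How high is the saddle point, and what exactly does that question ask? A convention comes before any answer: the level is ωB97M-V/def2-TZVP//B3LYP-D3(BJ)/def2-SVP in the gas phase and the energies are given in electronic energy, unless something else is named; a barrier is counted from the separated molecules. Under that convention the step has a 17.7 kcal/mol barrier in electronic energy above the separated molecules at ωB97M-V/def2-TZVP//B3LYP-D3(BJ)/def2-SVP in the gas phase.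

What does the vibrational ground state add? The calculation finds a 19.4 kcal/mol barrier in electronic energy with zero-point energy above the separated molecules at ωB97M-V/def2-TZVP//B3LYP-D3(BJ)/def2-SVP in the gas phase.

And thermal energy? The same saddle point then shows an 18.6 kcal/mol barrier in enthalpy above the separated molecules at ωB97M-V/def2-TZVP//B3LYP-D3(BJ)/def2-SVP in the gas phase.

What becomes of the number as a free energy? Here the computed value is a 32.8 kcal/mol barrier in free energy (harmonic, 1 atm) above the separated molecules at ωB97M-V/def2-TZVP//B3LYP-D3(BJ)/def2-SVP in the gas phase.

Does the handling of the softest vibrations matter? With the other treatment the result is a 33.1 kcal/mol barrier in free energy (low modes after Grimme, 1 atm) above the separated molecules at ωB97M-V/def2-TZVP//B3LYP-D3(BJ)/def2-SVP in the gas phase.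

To which concentration does a free energy refer? The standard state of a free energy for dissolved species is a fixed reference concentration of one mole per litre for each species, in place of the reference pressure used for a gas. Referred to that state, the step has a 31.2 kcal/mol barrier in free energy (low modes after Grimme, 1 M) above the separated molecules at ωB97M-V/def2-TZVP//B3LYP-D3(BJ)/def2-SVP in the gas phase.

From where is the count taken? The two partners can form a complex ahead of the saddle point, and this complex is a second starting point. Counted from it, the step shows a 22.8 kcal/mol barrier in electronic energy above the complex of the two partners at ωB97M-V/def2-TZVP//B3LYP-D3(BJ)/def2-SVP in the gas phase. As a free energy from the same complex, the calculation gives a 26.4 kcal/mol barrier in free energy (harmonic, 1 atm) above the complex of the two partners at ωB97M-V/def2-TZVP//B3LYP-D3(BJ)/def2-SVP in the gas phase.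

How far apart do the two zeros lie at the level of the geometry? There, counted from the complex of the two partners the barrier in electronic energy at B3LYP-D3(BJ)/def2-SVP in the gas phase is 7.3 kcal/mol higher than counted from the separated molecules. One caution: in a basis of this size each partner borrows the other's basis functions once the two are close, which lowers the complex and the transition state by a few kcal/mol against the separated molecules (basis-set superposition).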